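`CC(C)(C)/[CH:6]=[CH:3]\[O:7][CH2:8]/[CH:1]=[CH:9]/C`

Bonds to make and break: C6-C9 forms and O7-C8 breaks, in `CC(C)(C)/[CH:6]=[CH:3]\[O:7][CH2:8]/[CH:1]=[CH:9]/C>>CC(C)(C)[C@@H:6]([C@@H:9](C)[CH:1]=[CH2:8])[CH:3]=[O:7]`. As drawn, from left to right, this step is a Claisen-type [3,3]-sigmatropic rearrangement of an allyl vinyl or allyl aryl ether, sulfide or amine. The reactant is an open-chain ether with O7 between two carbon chains. On one side O7 is bonded to C3, and C3 carries a double bond to C6, which bears a tert-butyl group; across that double bond the tert-butyl group and O7 are drawn cis. On the other side O7 is bonded to the methylene carbon C8, C8 to C1, and C1 carries a double bond to C9, which bears a methyl group; across this one C8 and the methyl group are drawn trans. C3-O7 rises to a double bond, C6-C3 drops to a single bond, C8-C1 rises to a double bond and C1-C9 drops to a single bond. The product is an open-chain aldehyde with C3 as the carbonyl carbon and a terminal alkene at C8-C1. C6 and C9 are its two stereocentres, with the configurations as drawn. At the saddle point the reacting atoms form a ring of six atoms, a chair. Barriers are heights above the reactant at its lowest located minimum; every barrier here is an electronic energy at B3LYP-D3(BJ)/def2-SVP; every structure stays as optimised in the gas phase; a solvent model changes the energy alone. This step has a barrier of 30.0 kcal/mol in the gas phase and one of 28.6 kcal/mol in a conductor-like polarizable continuum model of acetonitrile; that makes a shift of -1.4 kcal/mol. Taking the 2,229 counted steps of the class together, the median of the shifts is -1.2 kcal/mol, and -2.1 kcal/mol to -0.2 kcal/mol is the span of eight in ten; this step is one of the counted; it lies within that span. Where a further step of this class comes in, the barrier in the conductor-like model of acetonitrile is estimated as the one in the gas phase less 1.2 kcal/mol, in most cases within 1.0 kcal/mol, the span's greatest distance from the median; such a margin leaves the continuum model's own error aside; the margin of this class is larger than half of its median shift (1.0 kcal/mol against 1.2 kcal/mol): in eight of ten counted steps the barrier shifts the same way, by -2.1 kcal/mol at one end and -0.2 kcal/mol at the other. For the step at hand, 30.0 kcal/mol less 1.2 kcal/mol gives 28.8 kcal/mol, beside 28.6 kcal/mol computed in the conductor-like model of acetonitrile; the two lie 0.2 kcal/mol apart, inside the margin; had nothing been taken off, 1.4 kcal/mol would lie between the two.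

How often such an estimate holds was counted on some computed cases of the class; for further cases it may hold less often.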